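The forecaster thought first of a ring that opens while a hydrogen changes place. The drawn structures show as much. The reactant `OC[C@@H]1C[O:2][CH2:9][CH2:7]1` is a saturated five-membered ring holding one oxygen, with a hydroxymethyl group on a ring carbon next to the reacting atom C7. In the product `OC[C@H](C[O+:2]=[CH-:9])[CH3:7]` the ring is open. C7-C9 breaks, C9-H9 breaks and C7-H9 forms, so that C7 ends as a methyl group, while C9 keeps O2 and one hydrogen and is drawn with a formal negative charge next to a positively charged oxygen.

The forecaster reasoned that nothing in the reactant helps such a step. It thought that a hydrogen shift through a three-centre arrangement would be costly when joined to the cleavage of a carbon-carbon single bond, and it expected a very large barrier. The forecaster judged the open-chain product to be high in energy, and it inferred that the transition state should look like the product. The ring bond was therefore expected to be stretched beyond a bonding distance. The bond from C9 to the migrating hydrogen was expected to be clearly elongated as well.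

Geometry comes first. In the ring the optimised structure has a C7-C9 distance of 1.53 Å at the reactant end of the path, and the saddle point shows a C7-C9 distance of 2.21 Å at the transition state. The forecast of 2.20 Å for C7-C9 was 0.01 Å too short, which counts as a hit. The migrating hydrogen starts from a C9-H9 distance of 1.11 Å at the reactant end of the path, and the located saddle point has a C9-H9 distance of 1.27 Å at the transition state. On this second distance, the forecast of 1.35 Å for C9-H9 was 0.08 Å too long, which counts as a hit. On the other side of the hydrogen, C7-H9 at the transition state, 1.35 Å, is longer than C9-H9, 1.27 Å. The three atoms C7, C9 and H9 form the ring of the transition state, with O2 outside it, and the structure carries a single imaginary frequency of 1027i cm-1.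

The cost of reaching this point is the next question. As a convention, what follows is electronic energy at M06-2X/def2-TZVP on geometries from B3LYP-D3(BJ)/def2-SVP in the gas phase wherever nothing else is named, with each barrier counted from the minimum at the reactant end of the path. The calculation gives a barrier in electronic energy above the minimum at the reactant end of the path at M06-2X/def2-TZVP//B3LYP-D3(BJ)/def2-SVP in the gas phase that comes to 85.4 kcal/mol. The blind forecast of 88.0 kcal/mol for the barrier in electronic energy above the minimum at the reactant end of the path at M06-2X/def2-TZVP//B3LYP-D3(BJ)/def2-SVP in the gas phase was 2.6 kcal/mol too high. The product end lies at a 65.3 kcal/mol reaction energy in electronic energy between the minima at the two ends of the path at M06-2X/def2-TZVP//B3LYP-D3(BJ)/def2-SVP in the gas phase.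

What remains is where along the path the saddle point stands. For this, the bond orders are of Wiberg's kind, in the IAO basis and the charges are IAO charges, at B3LYP-D3(BJ)/def2-SVP. By that measure C7-C9 has made 50% of its change in bond order at the transition state, and C9-H9 has made 43% of its change in bond order. For the new bond, C7-H9 has made 42% of its change in bond order. Over the set, the three forming and breaking bonds have made 45% of their change in bond order on average. As to the position, the blind forecast that the transition state would be late does not hold: the transition state is central.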